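I begin with what the forecaster could see. It saw the structures, the bonds that change, the level and the medium. It saw no number of the calculation. I put myself in the same seat.

The reactant is `C=CCCN=C=O`, with labels `O=[C:9]=[N:4]C[CH2:2][CH:3]=[CH2:6]`. The product is `O=C1CC=CCN1`, with labels `O=[C:9]1[NH:4]C[CH:2]=[CH:3][CH2:6]1`. I read the changes off the drawings. C2-H2 breaks. N4-H2 forms. C9-C6 forms, and that closes a lactam ring of six atoms. C6-C3 drops to a single bond. C3-C2 rises to a double bond. C9-N4 drops to a single bond. The reacting atoms H2, C2, C3, C6, C9 and N4 make a ring of six at the transition state. Good. That is the frame.

Now the forecaster's reasoning. The forecaster pictured an ene-type ring closure, with all changes expected in one cyclic transition state. The forecaster thought the isocyanate carbon strongly electrophilic and the nitrogen a willing acceptor of the hydrogen. It reasoned that the hydrogen shift should be comfortably advanced while the new carbon-carbon contact would still be long. The forecaster judged the tether kind to the ring that closes. It reasoned that the amide product should make the step exothermic, and that this should pull the transition state toward the reactant side. The forecaster argued that stretching a bond from carbon to hydrogen would keep the climb from being cheap. The forecaster concluded that both kinds of bond change would stand near the middle, so it expected a central transition state.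

I turn to the geometry. In the reactant the calculation gives a C2-H2 distance of 1.10 Å in the reactant as the data set optimised it. In the product it gives an N4-H2 distance of 1.02 Å in the product as the data set optimised it and a C9-C6 distance of 1.53 Å. Between these two pictures stands the saddle point, where the calculation finds C2-H2 at 1.34 Å and N4-H2 at 1.57 Å and C9-C6 at 1.68 Å at the transition state.

How far has each bond changed there? I need a measure: by bond order is meant the Wiberg bond order in the IAO basis, by charge the IAO charge, at B3LYP-D3(BJ)/def2-SVP on the data set's geometries. On the bond that breaks: C2-H2 stands at 52% of its change in bond order at the transition state. On the bond to nitrogen: N4-H2 stands at 36% of its change in bond order. On the ring-closing bond: C9-C6 stands at 79% of its change in bond order. On the ring-closing bond beside each of the other two: at the transition state, C9-C6 is further along than C2-H2, and at the transition state, C9-C6 is further along than N4-H2. On the average: the three forming and breaking bonds have made 56% of their change in bond order on average at the transition state. The charges at the saddle point are 0.24 e on H2 and -0.41 e on N4.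

Now the energies. A convention comes with them: unless something else is named, an energy here is an electronic energy at B97-D3/def2-mSVP in the gas phase, and a barrier is counted from the reactant as the data set optimised it. The data set of Grambow, Pattanaik and Green reports no path followed down from this saddle point; it checked that the motion of the imaginary mode fits the bonds that change; the energies at B97-D3/def2-mSVP are the set's, and the bond orders, the charges and any energy named at B3LYP-D3(BJ)/def2-SVP are ours, on the set's geometries. The data set lists this step in the opposite direction: the side told here as the reactant is the one that it lists as the product, and the barrier told here is counted from the data set's own energies of the saddle point and of that side.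

How high is the climb? The calculation gives a barrier in electronic energy at B97-D3/def2-mSVP in the gas phase (above the reactant as the data set optimised it) that comes to 69.6 kcal/mol. On the same geometries our own check gives a barrier in electronic energy at B3LYP-D3(BJ)/def2-SVP//B97-D3/def2-mSVP in the gas phase (above the reactant as the data set optimised it) that comes to 73.5 kcal/mol. Between the two sides the calculation gives a -9.0 kcal/mol reaction energy in electronic energy at B97-D3/def2-mSVP in the gas phase (between the two sides as the data set optimised them). For the way back it gives a 78.6 kcal/mol reverse barrier in electronic energy at B97-D3/def2-mSVP in the gas phase (above the product as the data set optimised it).

I go item by item. On the bond that breaks: the blind forecast of 1.35 Å for C2-H2 at the transition state came out 0.01 Å too long, which counts as a hit. On the ring-closing bond: the forecast of 2.10 Å for C9-C6 came out 0.42 Å too long. On the look of the saddle point: the blind forecast that the transition state would be central holds: the saddle point is central. On the barrier: the blind forecast of 33.0 kcal/mol for the barrier in electronic energy at B97-D3/def2-mSVP in the gas phase (above the reactant as the data set optimised it) came out 36.6 kcal/mol too low.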